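`C1NC(c2[c:1]c(OC[CH:8]=[CH2:9])c(-c3cc4cc(ccc4o3)C3NCCN=3)cc2)=NC1`

How high is the barrier to joining C8 to C1 in `C1NC(c2[c:1]c(OC[CH:8]=[CH2:9])c(-c3cc4cc(ccc4o3)C3NCCN=3)cc2)=NC1>>N1C(=NCC1)c1cc2c(oc(-c3ccc([c:1]4c3OC[C@H:8]4[CH2:9])C3NCCN=3)c2)cc1`? Nothing can be said on that until the structures are read. C1 is a ring carbon with an open valence. One ring neighbour of C1 bears an oxygen, and that oxygen carries the allyl group, with C8 and C9 joined by a double bond. The other ring neighbour of C1 bears a dihydroimidazole ring, and the oxygen-bearing carbon has a benzofuran on its other neighbour. The bond C8-C1 forms, and no bond breaks. C9-C8 becomes single. In the product, C9 is a methylene group with the open valence, attached to C8. As drawn, the step is a five-membered ring closure by an aryl radical on an allyl group.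

What has to be known next? How close do C8 and C1 come at the saddle point, and how much of the double bond remains there? For comparison, the reactant has C9-C8 of length 1.32 Å at the path's reactant end. The calculation finds C8-C1 of length 2.27 Å at the transition state, beside a C9-C8 distance of 1.35 Å at the saddle. And once the ring has closed, what do the two bonds look like? The computed structure has C8-C1 of length 1.52 Å at the product end of the path, beside C9-C8 measuring 1.49 Å at the path's end.

Distances carry no energy, and the opening question remains open. For the energies, the zero is the reactant-side minimum, with gas-phase free energy (low modes after Grimme, at 298 K and 1 atm). Both geometries and energies come from OrbMol v2 (a neural network potential). How high is it, then? The closure has a barrier of 2.7 kcal/mol. One question remains: what is the energy of the product? The calculation assigns the step a reaction energy of -34.3 kcal/mol from the first minimum to the last. The path began from a single starting conformer. The potential was built to copy ωB97M-V/def2-TZVPD.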